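The path starts at the reactant end, where every bond stands as drawn on the left of this reaction: `CCC[N-:2]/[N+:7](C)=[N:8]/C.Cl[C:9]#[CH:1]>>CCC[N:2]1[N:7](C)[N:8](C)[CH:1]=[C:9]1Cl`. As drawn, from left to right, this step is a 1,3-dipolar cycloaddition of an azimine to an alkyne.

On the left, N2 carries the propyl group and the formal negative charge. N7 carries a methyl group and the formal positive charge; a single bond joins it to N2 and a double bond joins it to N8, which carries the second methyl group. Read along the chain, the three nitrogens run N2, N7, N8, with N7 in the middle. In the other molecule C9 carries the chlorine and C1 the hydrogen, and C1-C9 is drawn as a triple bond.

On the right, N2, N7, N8, C1 and C9 make up a ring of five members. Two bonds form, N8-C1 and N2-C9, and they tie the two nitrogen ends of the azimine to the two carbons of the alkyne. N8-N7 drops to a single bond, C1-C9 is drawn as a double bond in the ring, and the chlorine stays on C9.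

Two conventions come in here. Unless something else is named, an energy here is an electronic energy at B3LYP-D3(BJ)/def2-SVP in the gas phase, and a barrier is counted from the complex of the two partners. Bond orders are Wiberg bond orders in the IAO basis and charges are IAO charges. The atoms to watch along the path are N8 and C1, and N2 and C9. 26% into the stretch of the path in which the bonds change, the electronic energy at B3LYP-D3(BJ)/def2-SVP in the gas phase stands at 15.4 kcal/mol above the complex of the two partners; N8-C1 is 2.28 Å long (bond order 0.20), N2-C9 is 2.36 Å long (0.17).

Where does the transition state lie on that stretch? The transition state lies at 38% of the stretch of the path in which the bonds change. How high does it stand? Reaching it takes a barrier in electronic energy above the complex of the two partners at B3LYP-D3(BJ)/def2-SVP in the gas phase that comes to 17.0 kcal/mol. Next to it stands a barrier in electronic energy above the complex of the two partners at ωB97M-V/def2-TZVP//B3LYP-D3(BJ)/def2-SVP in the gas phase that comes to 19.7 kcal/mol.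

Do N8-C1 and N2-C9 change together, or does one run ahead of the other? Along the path N8-C1 and N2-C9 change together. How far along the stretch does each of them reach the midpoint of its change? N8-C1 reaches half of its change at 54% of the stretch of the path in which the bonds change, and N2-C9 reaches half of its change at 54% of that stretch. In the calculation, the path has a single stage.

The same two bonds, N8-C1 and N2-C9, are the ones to read on the product side of the transition state. 49% into the stretch of the path in which the bonds change, the electronic energy at B3LYP-D3(BJ)/def2-SVP in the gas phase stands at 15.4 kcal/mol above the complex of the two partners; N8-C1 is 2.05 Å long (bond order 0.48), N2-C9 is 2.09 Å long (0.43). At 49% of that stretch the path is not yet at its end: the energy there lies 64.8 kcal/mol above the minimum at the product end of the path. The step comes out with a reaction energy of -49.4 kcal/mol in electronic energy between the minima at the two ends of the path at B3LYP-D3(BJ)/def2-SVP in the gas phase.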